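`[Cu:1]<-1(<-[P:2](C(C)(C)C)(C(C)(C)C)C(C)(C)C)(<-[CH:3](=[CH2:4]1)Cn1c(SCC(=O)c2ccccc2)nnc1-c1ccccc1)[B:5]1OCCO1`

Start with what you can set aside: on both sides of this step the dioxaborolane ring stays on B5, and C3 keeps its arm, a methylene leading to a triazole that carries a phenyl group and a phenacyl sulfide. Here is the step: `[Cu:1]<-1(<-[P:2](C(C)(C)C)(C(C)(C)C)C(C)(C)C)(<-[CH:3](=[CH2:4]1)Cn1c(SCC(=O)c2ccccc2)nnc1-c1ccccc1)[B:5]1OCCO1>>[Cu:1](<-[P:2](C(C)(C)C)(C(C)(C)C)C(C)(C)C)[C@H:3](Cn1c(-c2ccccc2)nnc1SCC(c1ccccc1)=O)[CH2:4][B:5]1OCCO1`. As drawn, the step is an insertion of an alkene into a copper-boron bond that leaves copper on the inner carbon. What sits on the metal? At the start Cu1 carries tri-tert-butylphosphine and a boryl group. Beside them the alkene C3-C4 holds Cu1 side-on. Which bonds change? As the drawing has it, C4-B5 forms while Cu1-B5 and Cu1-C4 break. Read the end of the drawing and you find Cu1 on C3 and on the phosphine, with boron on C4 and a single bond joining C3-C4. The source of structures and energies is the neural network potential OrbMol v2; OrbMol v2 imitates ωB97M-V/def2-TZVPD, and a small network trained at this level on similar steps corrected both geometries and energies. The complex was treated as a singlet at all three points.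

The forecaster was given the structures, the type of step, the method and a remark on the start, and no number. The forecaster reasoned that the boryl group and the alkene already lay adjacent on copper, so only a small in-plane rotation and slide was needed before the empty boron orbital took electrons from C4. It judged the tied-back ring on boron cheap in steric terms and its boron fairly electrophilic, and it favoured the unhindered methylene C4 as the partner for boron while substituted C3 stayed on copper. It expected the triazolylmethyl arm to stabilise the developing carbon-copper bond somewhat, but it reasoned that an alkene without aryl conjugation gave a moderate barrier rather than a negligible one. It also judged that the large phosphine helped a little, as copper shed a neighbour and crowding eased. It placed the saddle point early to middling, reasoning that boron stayed partly attached to copper as it bridged across to C4. It expected a clearly downhill step, with a strong carbon-boron bond and a carbon-copper sigma bond paid for by the alkene pi bond and the copper-boron bond.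

What did the calculation find? Gas-phase electronic energy is meant, measured from the first minimum. The forward step meets a 9.2 kcal/mol barrier, against 35.6 kcal/mol for the reverse step. A single initial conformer underlies the barrier. How did the forecast do? The guess for the barrier, 11.5 kcal/mol, turned out 2.3 kcal/mol too high. Where does the energy end up? The second minimum sits 26.4 kcal/mol below the first. The guess of -23.0 kcal/mol for the end minus the start lay 3.4 kcal/mol too high.

Now follow the bonds. What happens to the bond boron leaves? Cu1-B5 is 2.03 Å at the start and 2.05 Å in the transition structure. On Cu1-B5 at the transition state the forecaster gave 2.15 Å, which is 0.10 Å too long. And the terminal carbon? Cu1-C4 runs from 2.02 Å through 1.98 Å at the saddle to 2.95 Å. Which carbon keeps copper? Cu1-C3 passes from 2.09 Å through 2.01 Å at the transition state to 1.96 Å. What becomes of the alkene? C3-C4 goes from 1.39 Å through 1.48 Å at the transition state to 1.55 Å. Does the phosphine stay on? Cu1-P2 passes from 2.28 Å through 2.20 Å at the transition state to 2.23 Å. And the new bond? C4-B5 is 1.56 Å at the end. No length is given for C4-B5 in the transition state, where the method is less certain. Two limits remain for you to keep in mind. The direction of addition was fixed by the drawing and not chosen by the calculation, and the direction that puts Cu1 on C4 is not told here. No other reactive group of the molecule was tested.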